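I start with what is drawn. The diene is `F/[CH:5]=[CH:2]/[CH:9]=[CH2:3]`. Fluorine sits on C5, one terminus. The other terminus, C3, is a methylene end. C2 and C9 are the inner carbons. The aldehyde is `FC(F)[CH:8]=[O:6]`. Its difluoromethyl group sits on the carbonyl carbon C8, and O6 is the carbonyl oxygen.

Each end of the diene has to bond to one end of the carbonyl. I see two ways to pair them, and I write one out: `F/[CH:5]=[CH:2]/[CH:9]=[CH2:3].FC(F)[CH:8]=[O:6]>>FC(F)[C@@H:8]1[C@H:5](F)[CH:2]=[CH:9][CH2:3][O:6]1`. Here C5-C8 forms and C3-O6 forms. That is the ortho pairing. In the meta pairing, C3-C8 forms and C5-O6 forms. Both pairings close a ring of six atoms. In both, C2-C5, C3-C9 and C8-O6 drop to single bonds and C2-C9 rises to a double bond. In the ortho product, the fluorine and the difluoromethyl group stand on neighbouring ring carbons, C5 and C8. In the meta product, C5 carries both the fluorine and the ring oxygen. Each pairing comes as endo and as exo, with the difluoromethyl group as the reference. That makes four paths.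

The forecaster reasoned that the fluorine on C5 would donate a lone pair into the diene's occupied orbital. That orbital would then have its largest coefficient on C3, and the carbonyl's empty orbital should be concentrated on C8. The forecaster judged that joining C3 to C8 and C5 to O6 would be the best match. It reasoned that oxygen and fluorine on one carbon would add stabilization on the meta paths. The forecaster argued that the ortho paths would suffer an orbital mismatch and repulsion between the dipoles of the two fluorinated groups. It thought that the difluoromethyl group would have no favourable orbitals to offer the diene. Endo should bring only repulsion, and exo should lie below endo within each pairing. The forecaster expected that the barriers would rise from exo meta through endo meta and exo ortho to endo ortho.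

What follows is electronic energy at ωB97M-V/def2-TZVP on geometries from B3LYP-D3(BJ)/def2-SVP in the gas phase, with each barrier counted from the separated molecules, wherever nothing else is named. The blind forecast that the barriers would rise in the order the exo meta path, the endo meta path, the exo ortho path and the endo ortho path holds as far as the calculation tells them apart: in rising order of the barrier in electronic energy above the separated molecules at ωB97M-V/def2-TZVP//B3LYP-D3(BJ)/def2-SVP in the gas phase: the endo meta path, 15.8 kcal/mol, and the exo meta path, 16.5 kcal/mol, about the same; the endo ortho path, 22.4 kcal/mol, and the exo ortho path, 22.7 kcal/mol, about the same.

Now I follow each path to its saddle point. For the bonds and charges I fix the convention. Bond orders are Wiberg bond orders in the IAO basis and charges are IAO charges, at B3LYP-D3(BJ)/def2-SVP.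

I take the endo ortho path. Its saddle point shows 2.02 Å for C5-C8 and 2.08 Å for C3-O6 at the transition state of the endo ortho path. The transition state of the endo ortho path is central.

Then the exo ortho path. Its optimised structure has 2.10 Å for C5-C8 and 2.04 Å for C3-O6 at the transition state of the exo ortho path. The transition state of the exo ortho path is early.

I move to the meta pairing. The exo meta path comes to 2.08 Å for C3-C8 and 2.09 Å for C5-O6 at the transition state of the exo meta path. The transition state of the exo meta path is early, and at the transition state of the exo meta path, C5-O6 is less advanced than C3-C8.

The endo meta path shows 2.01 Å for C3-C8 and 2.15 Å for C5-O6 at the transition state of the endo meta path. The transition state of the endo meta path is early, and C3-C8 is further along than C5-O6 at the transition state of the endo meta path.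

How far apart do the two meta paths lie? The barrier in electronic energy above the separated molecules at ωB97M-V/def2-TZVP//B3LYP-D3(BJ)/def2-SVP in the gas phase of the exo meta path and that of the endo meta path lie 0.7 kcal/mol apart, which counts as about the same. The endo meta path and the exo meta path lie too close to name a winner.

Across the two pairings, the barrier in electronic energy above the separated molecules at ωB97M-V/def2-TZVP//B3LYP-D3(BJ)/def2-SVP in the gas phase of the endo meta path lies 6.6 kcal/mol below that of the endo ortho path. The barrier in electronic energy above the separated molecules at ωB97M-V/def2-TZVP//B3LYP-D3(BJ)/def2-SVP in the gas phase of the endo meta path lies 6.9 kcal/mol below that of the exo ortho path.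

Next I read the two carbonyl atoms at each saddle point. The endo ortho path shows a charge of 0.11 e on C8 at the transition state of the endo ortho path and a charge of -0.44 e on O6. The exo ortho path has a charge of 0.10 e on C8 at the transition state of the exo ortho path and a charge of -0.42 e on O6. The exo meta path has a charge of 0.13 e on C8 at the transition state of the exo meta path and a charge of -0.45 e on O6. The endo meta path shows a charge of 0.14 e on C8 at the transition state of the endo meta path and a charge of -0.47 e on O6.

Does the charge on C8 go along with the barrier here?

Among the four paths, in every pair that differs in both, the lower barrier in electronic energy above the separated molecules at ωB97M-V/def2-TZVP//B3LYP-D3(BJ)/def2-SVP in the gas phase goes with the more positive charge on C8 at the transition state; in one further pair the barrier differs though that charge does not.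

And the charge on O6 beside the barrier?

Among the four paths, in every pair that differs in both, the lower barrier in electronic energy above the separated molecules at ωB97M-V/def2-TZVP//B3LYP-D3(BJ)/def2-SVP in the gas phase goes with the more negative charge on O6 at the transition state; in one further pair the barrier differs though that charge does not.

Now the reaction energies from the calculation. In rising order of the reaction energy in electronic energy between the separate, relaxed molecules of the two sides at ωB97M-V/def2-TZVP//B3LYP-D3(BJ)/def2-SVP in the gas phase: the exo meta path, -42.8 kcal/mol; the endo meta path, -41.1 kcal/mol; the endo ortho path, -33.4 kcal/mol; the exo ortho path, -32.1 kcal/mol.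

Does the reaction energy go along with the barrier?

Among the four paths, in every pair that differs in both, the lower barrier in electronic energy above the separated molecules at ωB97M-V/def2-TZVP//B3LYP-D3(BJ)/def2-SVP in the gas phase goes with the lower reaction energy between the separate, relaxed molecules of the two sides.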